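`C1C[C:3]([CH3:2])=[C:7]([C:8](C2CC2)=[O:9])C1>>C1C[C:3](=[CH2:2])/[C:7](=[C:8](/C2CC2)[OH:9])C1`

`Fc1cc(F)cc([C:8]([C:7]2=[C:3]([CH3:2])CCC2)=[O:9])c1>>Fc1cc(F)cc(/[C:8](=[C:7]2\CCC[C:3]2=[CH2:2])[OH:9])c1`

Read from left to right, both reactions drawn here are of one class: each is a [1,5] sigmatropic shift of hydrogen from a methyl group, cis to the carbonyl group, to the oxygen of an enone or enal, giving a dienol.

The single change between the two structures is the group on C8, the carbonyl carbon: the cyclopropyl member has a cyclopropyl ring there, and the 3,5-difluorophenyl member has a benzene ring with fluorine at both meta positions. The rest of the two molecules is identical. Each reactant is a ketone built on a cyclopentene ring, whose double bond joins C3 and C7. C3 carries the methyl carbon C2, and C7 carries C8, which is double-bonded to O9. H2 is one of the methyl hydrogens on C2.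

In both reactions one bond breaks, H2-C2, and one forms, H2-O9, taking the hydrogen from the methyl carbon to the carbonyl oxygen. Along the chain between those two atoms, C2-C3 rises to a double bond, C3-C7 drops to a single bond, C7-C8 rises to a double bond and C8-O9 drops to a single bond.

The varied group stands on C8, an atom that neither gains nor loses a neighbour. C8 lies directly next to O9, the atom that takes up H2, and its bond to the varied group is untouched.

Each product is a dienol on a five-membered carbon ring. C3 carries C2 as a methylene end, and C7 is double-bonded to C8, which holds the new hydroxyl group and the varied group.

Every barrier below is computed at B3LYP-D3(BJ)/def2-SVP in the gas phase; the zero of both barriers is the reactant at its lowest located minimum; each structure is optimised at B3LYP-D3(BJ)/def2-SVP, and the harmonic frequencies are computed on it at the same level; at 1.0 kcal/mol or less a gap counts as too close to call; the zero-point-corrected energy is the electronic energy plus the zero-point energy of the harmonic vibrations.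

In electronic energy the calculation gives 29.6 kcal/mol for the cyclopropyl member and 28.0 kcal/mol for the 3,5-difluorophenyl member, a gap of 1.6 kcal/mol with the 3,5-difluorophenyl member as the lower.

The cyclopropyl member's barrier stands at 26.9 kcal/mol and the 3,5-difluorophenyl member's at 25.2 kcal/mol in the zero-point-corrected energy; the gap is 1.7 kcal/mol, and the lower barrier is the 3,5-difluorophenyl member's.

Going from electronic energy to the zero-point-corrected energy, the barrier of the cyclopropyl member moves by -2.7 kcal/mol, that of the 3,5-difluorophenyl member by -2.8 kcal/mol: the gap (the 3,5-difluorophenyl member's barrier less the cyclopropyl member's) goes from -1.6 kcal/mol to -1.7 kcal/mol and so moves by 0.1 kcal/mol.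

Across 199 counted pairs of 138 reactions in this class, the sizes of the moves have these medians: 2.7 kcal/mol for a barrier, 0.1 kcal/mol for a gap; for eight of ten gaps the move is 0.1 kcal/mol or less; 77 of the pairs have a gap that is called in electronic energy: in the zero-point-corrected energy the order is kept in 73 of these, turned round in none and too close to call in 4; this pair is one of those counted.

With a further pair of the class in view, the gap in electronic energy stands for the gap in the zero-point-corrected energy, give or take 0.1 kcal/mol in eight cases of ten; the barriers themselves move at least twice as far: 2.7 kcal/mol in the median against 0.1 kcal/mol; these numbers are on the change of the kind of energy alone, not on how true the harmonic treatment is.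

This pair's gap moves by 0.1 kcal/mol, within the allowance of 0.1 kcal/mol; the order of the two holds, with the 3,5-difluorophenyl member the lower in electronic energy as in the zero-point-corrected energy.

How often such an estimate holds was counted on some computed cases of the class; for further cases it may hold less often.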